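One starting structure, `C[N+:3]([B-:4](F)(F)[CH2:9][C:2](c1ccccc1F)=[CH2:8])=[CH2:1]`, has two named ways to one product: the allyl shift over the boat and the allyl shift over the chair. Drawn with labels, both are the single reaction `C[N+:3]([B-:4](F)(F)[CH2:9][C:2](c1ccccc1F)=[CH2:8])=[CH2:1]>>C[N:3]([B:4](F)F)[CH2:1][CH2:8][C:2](c1ccccc1F)=[CH2:9]`. What has to be known, then, is what a shared drawing leaves open.

Read the start with care. N3 carries the positive charge and is double-bonded to the methylene C1; it also holds a methyl group and B4. B4 carries the negative charge, two fluorines and the methylene C9. C9 is joined to C2, and C2 bears a fluorophenyl ring and a double bond to the terminal C8.

Now the changes that the drawing demands. C8-C1 forms and C9-B4 breaks. C2-C9 rises to a double bond. C8-C2 drops to a single bond, and N3-C1 drops to a single bond. The formal charges on N3 and B4 are gone in the product.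

At the saddle point the reacting atoms form a ring of six atoms: C1, N3, B4, C9, C2 and C8. The names of the paths refer to that ring. On one path its atoms lie roughly as in the boat form of cyclohexane, on the other roughly as in the chair form.

Three things remain open. How far have the changing bonds come at each saddle point? How high does each saddle point stand? And which quantity at the saddle point goes with the barrier?

Take the boat, and begin with plain distances. Its optimised saddle point has C8-C1 at 2.08 Å and C9-B4 at 1.86 Å at the transition state of the allyl shift over the boat path. A distance alone leaves progress open. For progress the measure is the bond order, and here bond orders are Wiberg bond orders in the IAO basis, at B3LYP-D3(BJ)/def2-SVP. On that measure, the two forming and breaking bonds have made 41% of their change in bond order on average at the transition state of the allyl shift over the boat path, with a synchronicity of 0.86 at the transition state of the allyl shift over the boat path. Where on the path does this saddle point stand? The transition state of the allyl shift over the boat path is central.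

Now the chair, under the same questions. Its saddle point shows C8-C1 at 2.11 Å and C9-B4 at 1.75 Å at the transition state of the allyl shift over the chair path. How far have the bonds come there? The two forming and breaking bonds have made 30% of their change in bond order on average, with a synchronicity of 0.69 at the transition state of the allyl shift over the chair path. Which of the two changing bonds has gone further along? C8-C1 is further along than C9-B4 at the transition state of the allyl shift over the chair path. And the place on the path? The transition state of the allyl shift over the chair path is early.

Height is the next thing to know, and it needs a convention: unless something else is named, an energy here is an electronic energy at ωB97M-V/def2-TZVP on geometries from B3LYP-D3(BJ)/def2-SVP in the gas phase and a barrier is counted from the reactant at its lowest located minimum. Set side by side, from the allyl shift over the boat path to the allyl shift over the chair path the barrier in electronic energy above the reactant at its lowest located minimum at ωB97M-V/def2-TZVP//B3LYP-D3(BJ)/def2-SVP in the gas phase goes down by 7.5 kcal/mol, from 16.9 kcal/mol to 9.4 kcal/mol. For the comparison as a whole, the allyl shift over the chair path is favoured over the allyl shift over the boat path, of the paths computed. A careful reader also looks at the energies from the geometry method itself: the barrier in electronic energy above the reactant at its lowest located minimum at B3LYP-D3(BJ)/def2-SVP in the gas phase on the allyl shift over the boat path, 12.4 kcal/mol, is higher than that on the allyl shift over the chair path, 4.8 kcal/mol.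

Does the end of the path separate the two? The reaction energy in electronic energy between the reactant and the product, each at its lowest located minimum at ωB97M-V/def2-TZVP//B3LYP-D3(BJ)/def2-SVP in the gas phase on the allyl shift over the boat path, -24.3 kcal/mol, and that on the allyl shift over the chair path, -24.4 kcal/mol, are about the same.

Then the saddle points themselves, one bond at a time. For the forming bond, C8-C1 at the transition state of the allyl shift over the boat path, 2.08 Å, and that bond at the transition state of the allyl shift over the chair path, 2.11 Å, are about the same. For the breaking bond, C9-B4 at the transition state of the allyl shift over the chair path, 1.75 Å, is shorter than that bond at the transition state of the allyl shift over the boat path, 1.86 Å. How do the two paths compare in synchronicity? The synchronicity at the transition state of the allyl shift over the boat path, 0.86, is larger than that at the transition state of the allyl shift over the chair path, 0.69.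

One question is left. Does the mean share of change in bond order at the transition state go along with the barrier in this pair? In this pair the lower barrier in electronic energy above the reactant at its lowest located minimum at ωB97M-V/def2-TZVP//B3LYP-D3(BJ)/def2-SVP in the gas phase goes with the smaller mean share of their change in bond order that the two forming and breaking bonds have made at the transition state.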